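The bonds to be made in `O=C[c:7]1[cH:5][cH:2]o[cH:4]1.FC[CH:8]=[O:6]>>O=C[C:7]1=[CH:5][C@@H:2]2O[C@H:4]1[C@H:8](CF)[O:6]2` are C4-C8 and C2-O6. C4-C8 forms between a ring carbon next to the ring oxygen and the aldehyde carbon of the fluorinated molecule. C2-O6 forms between the other ring carbon next to that oxygen and the aldehyde oxygen. Elsewhere the drawing shifts too: C7-C5 rises to a double bond, while C4-C7, C5-C2 and C8-O6 each drop to a single bond.

What kind of step is this? The step drawn here, read from left to right, is a hetero-Diels-Alder reaction of a diene with a heterodienophile. The formyl group stays on C7 and the fluoromethyl group stays on C8. In the drawn product, C2 and C4 are bridged three ways: by the original ring oxygen, by C5 and C7, and by O6 and C8. At the transition state the reacting atoms form a ring of six atoms, and its shape is endo.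

How high is the saddle point above the two molecules? Unless something else is named, barriers are counted from the separated molecules and given in electronic energy, in the gas phase, at ωB97M-V/def2-TZVP//B3LYP-D3(BJ)/def2-SVP. The calculation gives a 23.4 kcal/mol barrier at ωB97M-V/def2-TZVP//B3LYP-D3(BJ)/def2-SVP in the gas phase, in electronic energy, above the separated molecules.

Does that figure belong to one way of evaluating the energy alone? The geometries can stay exactly as they are while the energy is evaluated anew on them. With the saddle point and the minima on both sides kept as optimised at B3LYP-D3(BJ)/def2-SVP, the barrier in electronic energy above the separated molecules in the gas phase comes to 20.1 kcal/mol at B3LYP-D3(BJ)/def2-SVP, 25.1 kcal/mol at B3LYP-D3(BJ)/def2-TZVP, 24.4 kcal/mol at ωB97X-D/6-311+G(d,p), 26.3 kcal/mol at ωB97X-D/def2-TZVP and 23.4 kcal/mol at ωB97M-V/def2-TZVP.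

How far does each of these stand from the level on which the geometries were optimised? Taking the same functional with the larger basis first, going from B3LYP-D3(BJ)/def2-SVP to B3LYP-D3(BJ)/def2-TZVP//B3LYP-D3(BJ)/def2-SVP, in electronic energy in the gas phase, raises the barrier, counted from the separated molecules, by 5.0 kcal/mol. For the first of the other two comparisons, going from B3LYP-D3(BJ)/def2-SVP to ωB97X-D/6-311+G(d,p)//B3LYP-D3(BJ)/def2-SVP, in electronic energy in the gas phase, raises the barrier, counted from the separated molecules, by 4.3 kcal/mol. For the second, going from B3LYP-D3(BJ)/def2-SVP to ωB97X-D/def2-TZVP//B3LYP-D3(BJ)/def2-SVP, in electronic energy in the gas phase, raises the barrier, counted from the separated molecules, by 6.2 kcal/mol.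

One question remains: where does the path end, once both new bonds stand and the bridged product is reached?

The step carries a reaction energy of 11.9 kcal/mol at B3LYP-D3(BJ)/def2-SVP in the gas phase, in electronic energy, between the minima at the two ends of the path.

The step also carries a reaction energy of 6.8 kcal/mol at ωB97M-V/def2-TZVP//B3LYP-D3(BJ)/def2-SVP in the gas phase, in electronic energy, between the minima at the two ends of the path.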